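A: Look at what sits on the reacting atoms in `Cc1ccc([N+:2]([CH-:3][CH:1]=[CH2:6])=[CH2:5])cc1>>Cc1ccc([N:2]2[CH:3]=[CH:1][CH2:6][CH2:5]2)cc1`. N2 carries a formal positive charge and a benzene ring with a methyl group para to it. C5 is a methylene end, double-bonded to N2. C3, with the formal negative charge, stands on N2 and holds the vinyl group made of C1 and C6.

B: C5 and C6 are then the two ends of the chain. What has to change between them?

A: C5-C6 is the new bond. N2-C5 drops to a single bond, C3-C1 rises to a double bond, and C1-C6 drops to a single bond. The product holds a five-membered ring, and its nitrogen has three single bonds and no formal charge. The step drawn here, read from left to right, is a 1,5-electrocyclisation of a C-vinyl azomethine ylide.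

B: How high is the saddle point on the way there? And does "the barrier" stay one number when the kind of energy or the level of theory changes?

A: Start with the convention: unless something else is named, an energy here is an electronic energy at ωB97M-V/def2-TZVP on geometries from B3LYP-D3(BJ)/def2-SVP in the gas phase, and a barrier is counted from the minimum at the reactant end of the path. On that footing the calculation gives a barrier in electronic energy above the minimum at the reactant end of the path at ωB97M-V/def2-TZVP//B3LYP-D3(BJ)/def2-SVP in the gas phase that comes to 8.3 kcal/mol.

B: That is the electronic energy alone. Zero-point energy is the vibrational energy that a molecule retains even at absolute zero. What happens once it is included?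

A: With that term in, the step has a barrier in electronic energy with zero-point energy above the minimum at the reactant end of the path at ωB97M-V/def2-TZVP//B3LYP-D3(BJ)/def2-SVP in the gas phase that comes to 8.2 kcal/mol.

B: Enthalpy next?

A: Enthalpy brings a barrier in enthalpy above the minimum at the reactant end of the path at ωB97M-V/def2-TZVP//B3LYP-D3(BJ)/def2-SVP in the gas phase that comes to 7.6 kcal/mol.

B: And free energy?

A: Here the step shows a barrier in free energy (harmonic, 1 atm) above the minimum at the reactant end of the path at ωB97M-V/def2-TZVP//B3LYP-D3(BJ)/def2-SVP in the gas phase that comes to 7.8 kcal/mol.

B: The low modes can be handled another way. What then?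

A: That treatment leaves a barrier in free energy (low modes after Grimme, 1 atm) above the minimum at the reactant end of the path at ωB97M-V/def2-TZVP//B3LYP-D3(BJ)/def2-SVP in the gas phase that comes to 8.2 kcal/mol.

B: What about the standard state?

A: Changing it, the harmonic route gives a barrier in free energy (harmonic, 1 M) above the minimum at the reactant end of the path at ωB97M-V/def2-TZVP//B3LYP-D3(BJ)/def2-SVP in the gas phase that comes to 7.8 kcal/mol. The other route gives a barrier in free energy (low modes after Grimme, 1 M) above the minimum at the reactant end of the path at ωB97M-V/def2-TZVP//B3LYP-D3(BJ)/def2-SVP in the gas phase that comes to 8.2 kcal/mol.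

B: Now keep the geometries and change the method. What does each level give?

A: On the geometries optimised at B3LYP-D3(BJ)/def2-SVP, the saddle point's and those of the minima on both sides, the barrier in electronic energy above the minimum at the reactant end of the path in the gas phase comes to 9.1 kcal/mol at B3LYP-D3(BJ)/def2-SVP, 9.8 kcal/mol at B3LYP-D3(BJ)/def2-TZVP, 8.5 kcal/mol at PBE0-D3(BJ)/def2-TZVP, 9.3 kcal/mol at ωB97X-D/6-311+G(d,p) and 8.3 kcal/mol at ωB97M-V/def2-TZVP.

B: And counted against the level that produced the geometries?

A: Take them in turn: going from B3LYP-D3(BJ)/def2-SVP to B3LYP-D3(BJ)/def2-TZVP//B3LYP-D3(BJ)/def2-SVP, in electronic energy in the gas phase, moves the barrier, counted from the minimum at the reactant end of the path, by 0.7 kcal/mol, which counts as about the same. Likewise, going from B3LYP-D3(BJ)/def2-SVP to PBE0-D3(BJ)/def2-TZVP//B3LYP-D3(BJ)/def2-SVP, in electronic energy in the gas phase, moves the barrier, counted from the minimum at the reactant end of the path, by 0.6 kcal/mol, which counts as about the same. Lastly, going from B3LYP-D3(BJ)/def2-SVP to ωB97X-D/6-311+G(d,p)//B3LYP-D3(BJ)/def2-SVP, in electronic energy in the gas phase, moves the barrier, counted from the minimum at the reactant end of the path, by 0.2 kcal/mol, which counts as about the same.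

B: Where does the step lead?

A: The step has a reaction energy in electronic energy between the minima at the two ends of the path at ωB97M-V/def2-TZVP//B3LYP-D3(BJ)/def2-SVP in the gas phase that comes to -46.9 kcal/mol. The path shows a reaction energy in electronic energy between the minima at the two ends of the path at B3LYP-D3(BJ)/def2-SVP in the gas phase that comes to -41.8 kcal/mol.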